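What happens to the trimethylsilyl group in this ketone, and which bonds change on the way to the product?

Start with the groups on and beside the reacting atoms, in the reaction as drawn: `C[C@@H:8]([C:2](c1ncco1)=[O:6])[Si:4](C)(C)C>>C/[CH:8]=[C:2](\c1ncco1)[O:6][Si:4](C)(C)C`. The step drawn here, read from left to right, is a 1,3-shift of a silyl group from carbon to oxygen.

The reactant is a ketone. Its carbonyl carbon, C2, is joined to O6 by a double bond, and its two other neighbours are C8 and a carbon of an oxazole ring. C8 stands next to the carbonyl group and carries four different groups: a methyl group, a hydrogen, the acyl carbon C2 and the silicon Si4. It is a stereocentre as drawn. Si4 carries three methyl groups beside its bond to C8, and these make up the trimethylsilyl group. O6 has C2 as its only partner.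

The oxazole ring has five atoms: three carbons, one nitrogen and one oxygen. The ring carbon attached to the ketone stands between the ring nitrogen and the ring oxygen. This ring and the three methyl groups on silicon are drawn the same on both sides of the arrow.

Now read across the arrow. Si4-C8 breaks and Si4-O6 forms, so the silicon changes its partner from carbon to oxygen. C8-C2 rises to a double bond, and C2-O6 drops to a single bond.

The product is a silyl enol ether. In it, C8 bears the methyl group and its hydrogen, C2 bears O6 and the oxazole ring, and O6 bears the trimethylsilyl group. The methyl group on C8 and O6 stand on opposite sides of the new double bond as drawn.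

Barriers from the reactant at its lowest located minimum, in electronic energy, in the gas phase, on geometries optimised at B3LYP-D3(BJ)/def2-SVP. From M06-2X/def2-TZVP to ωB97M-V/def2-TZVP this step's barrier goes from 32.2 kcal/mol to 31.6 kcal/mol: by -0.6 kcal/mol. The 118 steps of its class computed alike show -0.6 kcal/mol in the median for that change, eight of ten between -0.9 kcal/mol and -0.4 kcal/mol: this step lies inside that span. The barrier at M06-2X/def2-TZVP with the class's median added came within 0.3 kcal/mol of the barrier at ωB97M-V/def2-TZVP in eight of ten or more of these steps: allow for as much on a next step of the class. For this step too the sum came within the allowance: 31.6 kcal/mol, 0.0 kcal/mol from its barrier at ωB97M-V/def2-TZVP; taken as it is, the barrier at M06-2X/def2-TZVP misses that at ωB97M-V/def2-TZVP by 0.6 kcal/mol; this step is one of the 118 steps counted.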